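Five atoms make up the ring in which the bonds change, and the labels of the drawn reaction pick them out: `COC(=O)[C:6]#[N+:2][N-:7]C.c1coc(C[C:5]#[CH:9])n1>>COC(=O)[c:6]1[n:2][n:7](C)[cH:9][c:5]1Cc1ncco1`. C6, N2 and N7 come from the first partner, which carries the ester group on C6 and a methyl group on N7. C5 and C9 are the two carbons of the triple bond in the second partner. C5 bears the methylene group that links it to the heterocycle, and C9 bears a hydrogen. Two bonds form, C6-C5 and N7-C9, and they close the ring of the product. The step drawn here, read from left to right, is a 1,3-dipolar cycloaddition of a nitrile imine to an alkyne.

How high is the barrier of this step, and how does the figure move with the way the energy is counted? One saddle point can carry several numbers, so the starting figure needs a convention. Energies are given in electronic energy at ωB97M-V/def2-TZVP//B3LYP-D3(BJ)/def2-SVP in the gas phase and a barrier is counted from the complex of the two partners, unless something else is named. The step then faces a barrier of 15.3 kcal/mol at ωB97M-V/def2-TZVP//B3LYP-D3(BJ)/def2-SVP in the gas phase, in electronic energy, above the complex of the two partners.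

What happens once the vibrations enter the count? This correction yields a barrier of 15.0 kcal/mol at ωB97M-V/def2-TZVP//B3LYP-D3(BJ)/def2-SVP in the gas phase, in electronic energy with zero-point energy, above the complex of the two partners.

And the enthalpy? The enthalpy of activation is the difference in enthalpy between the saddle point and the starting point, the heat taken up on reaching the saddle point at constant pressure. The same saddle point carries a barrier of 14.2 kcal/mol at ωB97M-V/def2-TZVP//B3LYP-D3(BJ)/def2-SVP in the gas phase, in enthalpy, above the complex of the two partners. At B3LYP-D3(BJ)/def2-SVP in the gas phase, enthalpy in place of electronic energy lowers the barrier, counted from the complex of the two partners, by 1.1 kcal/mol.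

Where does the free energy place it? The harmonic treatment gives a barrier of 16.4 kcal/mol at ωB97M-V/def2-TZVP//B3LYP-D3(BJ)/def2-SVP in the gas phase, in free energy (harmonic, 1 atm), above the complex of the two partners. The treatment of the low modes is the next choice, and it leads to a barrier of 15.8 kcal/mol at ωB97M-V/def2-TZVP//B3LYP-D3(BJ)/def2-SVP in the gas phase, in free energy (low modes after Grimme, 1 atm), above the complex of the two partners. The standard state is the final choice of this kind, with a barrier of 16.4 kcal/mol at ωB97M-V/def2-TZVP//B3LYP-D3(BJ)/def2-SVP in the gas phase, in free energy (harmonic, 1 M), above the complex of the two partners. Beside it stands a barrier of 15.8 kcal/mol at ωB97M-V/def2-TZVP//B3LYP-D3(BJ)/def2-SVP in the gas phase, in free energy (low modes after Grimme, 1 M), above the complex of the two partners.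

What changes when the structures stay and the method is replaced? Set side by side, level after level on the same structures (the saddle point and the minima on both sides, from B3LYP-D3(BJ)/def2-SVP), the barrier in electronic energy above the complex of the two partners in the gas phase reads 14.6 kcal/mol at B3LYP-D3(BJ)/def2-SVP, 16.2 kcal/mol at M06-2X/def2-TZVP, 13.0 kcal/mol at PBE0-D3(BJ)/def2-TZVP and 15.3 kcal/mol at ωB97M-V/def2-TZVP. In the first comparison, from B3LYP-D3(BJ)/def2-SVP to M06-2X/def2-TZVP//B3LYP-D3(BJ)/def2-SVP the barrier, counted from the complex of the two partners, rises by 1.6 kcal/mol; both barriers are in electronic energy in the gas phase. In the second comparison, from B3LYP-D3(BJ)/def2-SVP to PBE0-D3(BJ)/def2-TZVP//B3LYP-D3(BJ)/def2-SVP the barrier, counted from the complex of the two partners, falls by 1.6 kcal/mol; both barriers are in electronic energy in the gas phase.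

What does a surrounding medium do to the barrier? With the first solvent, at B3LYP-D3(BJ)/def2-SVP, in electronic energy, a conductor-like polarizable continuum model of acetonitrile in place of the gas phase moves the barrier, counted from the complex of the two partners, by 0.3 kcal/mol: the two values count as about the same, and at B3LYP-D3(BJ)/def2-SVP, in electronic energy, the SMD (solvation model based on density) continuum model of acetonitrile in place of the gas phase moves the barrier, counted from the complex of the two partners, by 0.5 kcal/mol: the two values count as about the same. With the second solvent, at B3LYP-D3(BJ)/def2-SVP, in electronic energy, a conductor-like polarizable continuum model of toluene in place of the gas phase moves the barrier, counted from the complex of the two partners, by 0.2 kcal/mol: the two values count as about the same, and at B3LYP-D3(BJ)/def2-SVP, in electronic energy, the SMD (solvation model based on density) continuum model of toluene in place of the gas phase moves the barrier, counted from the complex of the two partners, by 0.8 kcal/mol: the two values count as about the same.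

Where does the step lead? It ends in the ring of `COC(=O)c1nn(C)cc1Cc1ncco1`.

The step has a -109.5 kcal/mol reaction energy at ωB97M-V/def2-TZVP//B3LYP-D3(BJ)/def2-SVP in the gas phase, in electronic energy, between the minima at the two ends of the path.

The geometry's own level returns a -104.1 kcal/mol reaction energy at B3LYP-D3(BJ)/def2-SVP in the gas phase, in electronic energy, between the minima at the two ends of the path.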